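`CO[C@@]1(C)C[C@@H:7]2[CH:6]=[N:8][C@H:4]1[N:5]=[N:1]2`

A methoxy group and a methyl group share one ring carbon right next to C4 in the reaction as drawn, `CO[C@@]1(C)C[C@@H:7]2[CH:6]=[N:8][C@H:4]1[N:5]=[N:1]2>>CO[C@@]1(C)C[CH:7]=[CH:6][N:8]=[CH:4]1.[N:1]#[N:5]`. As drawn, from left to right, this step is a retro-Diels-Alder loss of dinitrogen from the bicyclic adduct of an azine and an alkene.

Getting the skeleton straight: C4 and C7 are the two bridgeheads of the reactant, and each carries one hydrogen. Three bridges of two atoms each link them. One bridge is the nitrogen-nitrogen double bond N1-N5, with N1 on C7 and N5 on C4. Another is the carbon-nitrogen double bond N8-C6, with C6 on C7 and N8 on C4, and C6 carries one hydrogen. The remaining bridge is saturated: a methylene group on C7, joined to the carbon with the methoxy and methyl groups, which sits on C4. So C4 is bonded to two nitrogens, N5 and N8, plus that substituted carbon, and C7 is bonded to N1, C6 and the methylene group.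

All the changes lie around one ring of the reactant: C7, N1, N5, C4, N8, C6 and back to C7. Every bond of that ring changes. Two bonds break, C7-N1 and N5-C4. N1-N5 rises to a triple bond, and those two atoms are released as dinitrogen, `N#N`. C7-C6 rises to a double bond. C4-N8 rises to a double bond. N8-C6 drops to a single bond. Hydrogens stay where they are.

The organic product, `CO[C@]1(C)[CH:4]=[N:8][CH:6]=[CH:7]C1`, is one six-membered ring carrying both new double bonds. N8 bears no hydrogen, and C4, C6 and C7 each keep one. The carbon with the methoxy and methyl groups keeps its four substituents and stays as the one stereocentre of the product.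

Counted from the reactant at its lowest located minimum; in this class one molecule passes through the saddle point; all at B3LYP-D3(BJ)/def2-SVP, geometries and harmonic frequencies too, as an ideal gas at 298.15 K and 1 atm. A Gibbs free energy of activation adds to the electronic barrier the changes in zero-point energy, thermal enthalpy and, times minus the temperature, entropy. In electronic energy 7.6 kcal/mol, in free energy 5.3 kcal/mol: this reaction's correction comes to -2.3 kcal/mol. The entropy term alone comes to -0.6 kcal/mol: a single molecule keeps its translation and nearly all its rotation on the way to the saddle point. 214 reactions of the class are counted: their median correction is -2.2 kcal/mol, and four of five run from -2.4 kcal/mol to -1.9 kcal/mol; here it lies inside that range. Among these reactions a correction of -2.2 kcal/mol brought the electronic barrier to the one in free energy, within a margin of 0.3 kcal/mol, in at least four cases in five. 7.6 kcal/mol less 2.2 kcal/mol leaves 5.4 kcal/mol; computed: 5.3 kcal/mol; the gap, 0.1 kcal/mol, lies inside the margin.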